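What can a forecaster see of this step, and what stays hidden? The drawing is there to read: `N#Cc1ccc([N:6]=[N+:2]=[N-:8])cc1.[CH2:9]=[CH2:5]>>N#Cc1ccc([N:6]2[N:2]=[N:8][CH2:5][CH2:9]2)cc1`. The step drawn here, read from left to right, is a 1,3-dipolar cycloaddition of an azide to an alkene. Partner A is `N#Cc1ccc([N:6]=[N+:2]=[N-:8])cc1`, which bears N2, N6 and N8, and partner B is `[CH2:9]=[CH2:5]`, which bears C5 and C9. The azide stands on a benzene ring, with the cyano group para to it. N6 is the nitrogen bonded to the ring, N2 the central nitrogen and N8 the terminal one. C5 and C9 are the two methylene ends of the double bond. Two bonds form, N6-C9 and N8-C5. N6-N2 and C9-C5 each drop to a single bond. The product carries a five-membered ring. That much lies open on the page. The drawing holds no energy, no bond length at the saddle point and no position of that point along the path, and these are the things a forecast has to supply.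

The forecaster reasoned that ethylene has no substituent and would favour neither new bond by polarity. It reasoned that the cyano group would draw electron density from the ring and from N6. The forecaster judged ethylene a poor donor and a poor acceptor, and it expected the interaction in either direction to stay weak. From this weak pairing the forecaster inferred a figure for the barrier above the complex of the two partners. Two forming bonds of unequal length were expected. It mistook N8 for the more nucleophilic end, which in an azide is the substituted nitrogen, here N6, and so reasoned that N8 would come closer to C5. It expected N6-C9 to lag slightly, with N6 bearing the electron-poor ring. The forecaster assumed a mildly exergonic step, and it reasoned that both new bonds would be formed to a similar extent. It concluded that the transition state would be central.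

What has to be established before any of this can be tested? There must be a saddle point, and the path through it must be known. The stationary point carries a single imaginary frequency of 349i cm-1, and along the path the bonds change in one stage.

Next, the geometry of that point. The optimised structure has N6-C9 at 2.18 Å at the transition state. The forecast of 2.30 Å for N6-C9 came out 0.12 Å too long, which counts as a hit. The other forming bond stands at N8-C5 at 2.12 Å. The forecast of 2.15 Å for N8-C5 came out 0.03 Å too long, which counts as a hit. For scale, the path ends with N6-C9 at 1.46 Å at the product end of the path and N8-C5 at 1.48 Å.

How high is the saddle point? A height needs a reference. What follows is free energy (harmonic, 1 atm) at ωB97M-V/def2-TZVP on geometries from B3LYP-D3(BJ)/def2-SVP in the gas phase wherever nothing else is named, with each barrier counted from the complex of the two partners. One reference is the pair of separated molecules, and there the calculation arrives at a barrier of 12.2 kcal/mol in electronic energy above the separated molecules at B3LYP-D3(BJ)/def2-SVP in the gas phase. What is that height made of? The 21.0 kcal/mol of electronic energy to distort partner A, the 5.1 kcal/mol of electronic energy to distort partner B and the electronic interaction energy of -13.9 kcal/mol between them add up to the barrier of 12.2 kcal/mol in electronic energy above the separated molecules at B3LYP-D3(BJ)/def2-SVP in the gas phase. The electronic distortion energy of partner A at B3LYP-D3(BJ)/def2-SVP in the gas phase, 21.0 kcal/mol, is larger than that of partner B, 5.1 kcal/mol. The climb from the complex of the two partners comes to a barrier of 25.8 kcal/mol in free energy (harmonic, 1 atm) above the complex of the two partners at ωB97M-V/def2-TZVP//B3LYP-D3(BJ)/def2-SVP in the gas phase. The blind forecast of 25.0 kcal/mol for the barrier in free energy (harmonic, 1 atm) above the complex of the two partners at ωB97M-V/def2-TZVP//B3LYP-D3(BJ)/def2-SVP in the gas phase came out 0.8 kcal/mol too low, which counts as a hit.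

And the step as a whole? The calculation arrives at a reaction energy in free energy (harmonic, 1 atm) between the minima at the two ends of the path at ωB97M-V/def2-TZVP//B3LYP-D3(BJ)/def2-SVP in the gas phase that comes to -20.6 kcal/mol.

What do the frontier orbitals of the two partners offer each other? The gap from the HOMO of partner B to the LUMO of partner A at B3LYP-D3(BJ)/def2-SVP, 5.4 eV, is smaller than the gap from the HOMO of partner A to the LUMO of partner B at B3LYP-D3(BJ)/def2-SVP, 7.1 eV. Does charge pass between them at the saddle point? Charge and bond order need a definition, and the charges are IAO charges and the bond orders are of Wiberg's kind, in the IAO basis, at B3LYP-D3(BJ)/def2-SVP. Partner A has taken up 0.10 e of charge at the transition state, and partner B has given up 0.10 e of charge at the transition state.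

The last question is how far the bonds have come. The saddle point has N6-C9 with a bond order of 0.31 at the transition state and N8-C5 with a bond order of 0.37. Among the bonds already in place, the same structure has N6-N2 with a bond order of 1.39 and C9-C5 with a bond order of 1.59. N6-C9 stands at 32% of its change in bond order, and N8-C5 stands at 37% of its change in bond order. On average the two forming bonds stand at 35% of their change in bond order. The balance between the two appears as a synchronicity of 0.92 at the transition state. The blind forecast that the transition state would be central does not hold: the transition state is early.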